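`C[C@H:7]([C:4]#N)[C@@H:9](O)[O:3]O`

C9-C4 and C7-O3 have to form and C7-C4 and C9-O3 have to break in the reaction `C[C@H:7]([C:4]#N)[C@@H:9](O)[O:3]O>>C[C@@H:7]([O:3]O)[C@H:9](O)[C:4]#N`. In the reactant `C[C@H:7]([C:4]#N)[C@@H:9](O)[O:3]O`, C7 bears a methyl group, a hydrogen and the cyano group, whose carbon is C4, and C9 bears a hydroxyl group, a hydrogen and the hydroperoxy group, attached through O3. In the product `C[C@@H:7]([O:3]O)[C@H:9](O)[C:4]#N` the two groups have traded places: the hydroperoxy group stands on C7 through O3, the cyano group stands on C9 through C4, and the methyl group and the hydroxyl group stay where they were. Each of C4 and O3 ends on the carbon that the other leaves. The bond joining C7 and C9 is present on both sides of the arrow. At the transition state the reacting atoms form a ring of four atoms, C7, C4, C9 and O3.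

Three matters are open: where on the path the transition state lies, how high it stands, and whether the four bonds change together or one after the other. What follows is electronic energy at B3LYP-D3(BJ)/def2-SVP in the gas phase wherever nothing else is named, with each barrier counted from the minimum at the reactant end of the path. Charges are IAO charges and bond orders are Wiberg bond orders in the IAO basis.

Where, then, does the transition state lie? The transition state lies at 51% of the stretch of the path in which the bonds change. Around C7 and C9 the calculation finds that at 50% of the stretch of the path in which the bonds change the electronic energy at B3LYP-D3(BJ)/def2-SVP in the gas phase is 93.6 kcal/mol above the minimum at the reactant end of the path, with C9-C4 at 2.36 Å (bond order 0.15), C7-O3 at 1.91 Å (0.39), C7-C4 at 2.24 Å (0.28), C9-O3 at 2.00 Å (0.30).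

How high is the climb to the transition state? The calculation puts it at a 93.6 kcal/mol barrier in electronic energy above the minimum at the reactant end of the path at B3LYP-D3(BJ)/def2-SVP in the gas phase. Right beside that figure stands a 96.2 kcal/mol barrier in electronic energy above the minimum at the reactant end of the path at ωB97M-V/def2-TZVP//B3LYP-D3(BJ)/def2-SVP in the gas phase.

How far have the bond changes come at the transition state? Judged by how far the bond changes have come at the transition state, 51% on average (under 40% early, over 60% late), the transition state is central; the per cent of the stretch says where it lies on the way, which is another measure. Which of the two new bonds has come further at that saddle point? At the transition state, C9-C4 is less advanced than C7-O3. And of the two bonds at C7, which has moved further? At the transition state, C7-O3 is less advanced than C7-C4.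

Do the bonds change together or one after the other? Along the path C9-O3 and C7-C4 change together, and along the path C9-C4 lags behind C7-C4. In the same way, along the path C7-O3 lags behind C7-C4, and along the path C9-C4 lags behind C9-O3. For the two bonds that break, C9-O3 reaches half of its change at 37% of the stretch of the path in which the bonds change, and C7-C4 reaches half of its change at 38% of that stretch. Turning to the two bonds that form, C7-O3 reaches half of its change at 55% of that stretch, and C9-C4 reaches half of its change at 72% of that stretch. The path has a single stage.

Next the bonds to look at are C9-C4 and C7-O3, and at 99% of the stretch of the path in which the bonds change the electronic energy at B3LYP-D3(BJ)/def2-SVP in the gas phase is 32.6 kcal/mol above the minimum at the reactant end of the path, with C9-C4 at 1.80 Å (bond order 0.83), C7-O3 at 1.45 Å (0.93), C7-C4 at 2.59 Å (0.01), C9-O3 at 2.35 Å (0.03). The point at 99% of that stretch is not the path's end: its energy stands 21.0 kcal/mol above the minimum at the product end of the path. The calculation gives a reaction energy of 11.6 kcal/mol in electronic energy between the minima at the two ends of the path at B3LYP-D3(BJ)/def2-SVP in the gas phase.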